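Which bonds have to be made and broken in `[N-:5]=[N+:3]=[O:4].CC[CH:1]=[C:6](C)C>>CC[C@H:1]1[O:4][N:3]=[N:5][C:6]1(C)C`? As drawn, from left to right, this step is a 1,3-dipolar cycloaddition of nitrous oxide to an alkene. Two bonds form, O4-C1 and N5-C6. O4-N3 drops to a single bond, and C1-C6 drops to a single bond. What are the two molecules? `[N-:5]=[N+:3]=[O:4]` is a chain of three atoms: N5 carries the negative formal charge, N3 in the centre carries the positive one, and O4 stands at the other end, double-bonded to N3. `CC[CH:1]=[C:6](C)C` is the alkene, with its double bond between C1 and C6. What sits at those two carbons? C1 bears an ethyl group and one hydrogen, and C6 bears two methyl groups. What comes out? `CC[C@H:1]1[O:4][N:3]=[N:5][C:6]1(C)C` is a five-membered ring of C1, O4, N3, N5 and C6, with a double bond between N3 and N5. No structure was relaxed in a solvent model: each such model acts on the gas-phase geometries as they are; the level is B3LYP-D3(BJ)/def2-SVP throughout, and the kind of energy is electronic; each barrier stands above the separated molecules. This step has a barrier of 22.4 kcal/mol in a conductor-like polarizable continuum model of acetonitrile and one of 21.2 kcal/mol in the SMD (solvation model based on density) continuum model of acetonitrile, a shift of -1.2 kcal/mol with the change of model. With 284 steps of this class counted, the shift of the barrier has -1.5 kcal/mol as its median and -1.9 kcal/mol to -1.2 kcal/mol as the span of eight in ten; this step, itself counted, lies at the upper edge of that span. Where a further step of this class comes in, to get the barrier in the SMD model of acetonitrile, take 1.5 kcal/mol off the one in the conductor-like model of acetonitrile; the margin that goes with the estimate is 0.4 kcal/mol, the farthest that the span runs from its median; no error of a continuum model is in that margin, only the spread of the shift. Worked through for this step, 22.4 kcal/mol less 1.5 kcal/mol equals 20.9 kcal/mol; computed in the SMD model of acetonitrile, the barrier is 21.2 kcal/mol, a distance of 0.3 kcal/mol, inside the margin; with nothing taken off the gap would be 1.2 kcal/mol.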